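Bonds to track in `C[S@:8](=[O:3])[S:7][CH2:5]c1ccc(Br)cc1>>C[S:8][OH:3].Brc1ccc([CH:5]=[S:7])cc1`: H5-O3 forms, while H5-C5 and S7-S8 break. The step drawn here, read from left to right, is a syn elimination of a thiosulfinate over five centres, giving a thiocarbonyl compound and a sulfenic acid.

Left side, one molecule, `C[S@:8](=[O:3])[S:7][CH2:5]c1ccc(Br)cc1`. S8 carries a methyl group, O3 by a double bond, and S7, and it is drawn with a defined configuration. O3 has no hydrogen on this side. S7 links S8 to C5. C5 is a methylene carbon: it bears H5, a second hydrogen and a benzene ring with bromine para to C5.

Right side, two molecules. The sulfenic acid `C[S:8][OH:3]` is a methyl group on S8, S8 bound to O3, and O3 bound to the former H5. S8-O3 drops to a single bond. S8 now has two neighbours, the methyl carbon and O3, and its drawn configuration is gone. The thiocarbonyl compound `[S:7]=[CH:5]c1ccc(Br)cc1` has C5 bearing the bromine-substituted ring, one hydrogen and S7, and S7 is a terminal sulfur. C5-S7 rises to a double bond. H5 passes from C5 to O3 across a ring of five atoms at the transition state: H5, C5, S7, S8, O3.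

All energies are electronic energies in the gas phase; by reaction energy is meant the difference between the separate, relaxed molecules of the two sides; only the level of the energy changes: the geometries are those of B3LYP-D3(BJ)/def2-SVP. This step's reaction energy reads 4.5 kcal/mol at B3LYP/def2-SVP and 12.8 kcal/mol at B3LYP-D3(BJ)/def2-SVP: a shift of +8.3 kcal/mol. Within the class, over 83 counted steps, shifts run from +6.1 kcal/mol to +8.6 kcal/mol in eight cases of ten, with a median of +7.3 kcal/mol; this step, one of those counted, lies inside that span. Given a further step of the class, the estimate of the reaction energy at B3LYP-D3(BJ)/def2-SVP is the value at B3LYP/def2-SVP plus 7.3 kcal/mol, allowing 1.3 kcal/mol, that span's farthest reach from its median; the margin tells how well the one level can stand in for the other in this class, not how accurate either is. On this step: 4.5 kcal/mol plus 7.3 kcal/mol gives 11.8 kcal/mol; at B3LYP-D3(BJ)/def2-SVP the calculation gives 12.8 kcal/mol; the difference, 1.0 kcal/mol, is inside the margin.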